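`CC(C)/[CH:9]=[S+:8]/[O-:4].CC(C)(C)[C:7]#[CH:5]`

What does exchanging the tert-butyl group of a terminal alkyne for a 3-pyridyl group do to the addition of that alkyne to `CC(C)/C=[S+]/[O-]`?

Both reactions share this partner and the same set of bond changes. In `CC(C)/[CH:9]=[S+:8]/[O-:4]`, C9 is doubly bonded to S8, and S8 carries O4. The alkyne is C7 triple bonded to C5, with a hydrogen on C5. C9-C7 forms, O4-C5 forms, C7-C5 drops to a double bond, and C9-S8 drops to a single bond, giving a ring of five atoms: C9, S8, O4, C5 and C7.

The one difference is the group on C7: `[CH:5]#[C:7]C(C)(C)C` carries the tert-butyl group there, and `[CH:5]#[C:7]c1cccnc1` carries the 3-pyridyl ring, attached through a ring carbon. C7 gains a bond in this step, so the change stands directly on a reacting atom. How far apart are the two barriers? Does the exchange show at C9-C7, the bond on the atom that holds the group, or at O4-C5, on the neighbouring carbon? And where does each reaction end?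

For the energies, barriers are counted from the separated molecules; unless something else is named they are given in electronic energy, in the gas phase, at ωB97M-V/def2-TZVP//B3LYP-D3(BJ)/def2-SVP. In the calculation, going from the tert-butyl member to the 3-pyridyl member lowers the barrier in electronic energy above the separated molecules at ωB97M-V/def2-TZVP//B3LYP-D3(BJ)/def2-SVP in the gas phase by 4.6 kcal/mol, from 25.9 kcal/mol to 21.3 kcal/mol.

Now the transition states. By bond order is meant the Wiberg bond order in the IAO basis, at B3LYP-D3(BJ)/def2-SVP. The transition state is early in both members.

The group stands on C7. The next bond to ask about is C9-C7. The optimised structures have 2.39 Å for C9-C7 and 2.02 Å for O4-C5 at the transition state of the tert-butyl member and 2.38 Å for C9-C7 and 1.95 Å for O4-C5 at the transition state of the 3-pyridyl member. The two members are about the same in the C9-C7 distance, the share of its change in bond order that C9-C7 has made and the share of its change in bond order that O4-C5 has made, all at the transition state.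

O4-C5 closes at C5, the carbon next to C7. How does this distance compare between the two members? O4-C5 at the transition state of the 3-pyridyl member, 1.95 Å, is shorter than that bond at the transition state of the tert-butyl member, 2.02 Å. On the balance between the two new bonds, at the transition state of the tert-butyl member, O4-C5 and C9-C7 are about equally far along.

Where does the step end? The two reactions close to `CC(C)[C@H]1SOC=C1C(C)(C)C` and `CC(C)[C@H]1SOC=C1c1cccnc1`. The reaction energy in electronic energy between the separate, relaxed molecules of the two sides at ωB97M-V/def2-TZVP//B3LYP-D3(BJ)/def2-SVP in the gas phase for the 3-pyridyl member, -52.5 kcal/mol, is lower than that for the tert-butyl member, -49.6 kcal/mol.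

Does the O4-C5 distance at the transition state go along with the barrier here?

In this pair the lower barrier in electronic energy above the separated molecules at ωB97M-V/def2-TZVP//B3LYP-D3(BJ)/def2-SVP in the gas phase goes with the shorter O4-C5 distance at the transition state.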